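`O=[N+]([O-])[C:8]1=[CH:2][CH2:4][S:9](=O)(=O)[CH2:3][CH:10]=[CH:6]1`

A sulfonyl group, S9 with its two oxygens, sits between the methylene carbons C4 and C3 in `O=[N+]([O-])[C:8]1=[CH:2][CH2:4][S:9](=O)(=O)[CH2:3][CH:10]=[CH:6]1`, and a nitro group stands on the alkene carbon C8. C8 lies two bonds from C4 through C2, and three bonds from C3 through C6 and C10. C2, C6 and C10 each carry one hydrogen, and C4 and C3 two each. The ring as drawn holds seven atoms, six of carbon and one of sulfur. The whole step is `O=[N+]([O-])[C:8]1=[CH:2][CH2:4][S:9](=O)(=O)[CH2:3][CH:10]=[CH:6]1>>O=[N+]([O-])/[C:8]([CH:2]=[CH2:4])=[CH:6]/[CH:10]=[CH2:3].O=[S:9]=O`. As drawn, from left to right, this step is a cheletropic loss of sulfur dioxide from a 2,7-dihydrothiepine 1,1-dioxide to a hexa-1,3,5-triene whose middle double bond is cis along the chain. The left side holds one molecule, the nitro-bearing ring; the right side holds two, the open-chain nitrotriene `[CH2:3]=[CH:10]/[CH:6]=[C:8](\[CH:2]=[CH2:4])[N+](=O)[O-]` and sulfur dioxide `O=[S:9]=O`. The two bonds that break are C4-S9 and C3-S9, the two bonds between sulfur and carbon. No new bond joins a pair of atoms that stands unbonded on the left. C4 and C3 become the two methylene ends of the chain, with no bond between them. C4-C2 rises to a double bond, C8-C6 rises to a double bond and C10-C3 rises to a double bond. C2-C8 drops to a single bond and C6-C10 drops to a single bond. Both reaction energies are differences between the separate, relaxed molecules of the two sides, product side less reactant side; the class is one in which one molecule becomes two; the geometries, the harmonic frequencies and the energies all come from one level, B3LYP-D3(BJ)/def2-SVP in the gas phase; each species counts as an ideal gas at 1 atm, 298.15 K. For this step the calculation gives a reaction energy of 12.0 kcal/mol in electronic energy and of -5.9 kcal/mol in free energy: its correction is -17.9 kcal/mol. By itself the entropy term is -15.2 kcal/mol: each of the two products has translation and rotation of its own, where the one reactant had a single share; zero-point energy and thermal enthalpy make up the other -2.7 kcal/mol of the correction. Over all 8,144 computed steps in which one molecule becomes two, whatever their class, none larger than 24 non-hydrogen atoms, around a median of -15.1 kcal/mol, four in five of the corrections lie from -17.1 kcal/mol to -13.3 kcal/mol; for a step whose class is not counted, that gives: electronic reaction energy less 15.1 kcal/mol, margin 2.0 kcal/mol. That margin comes from the steps counted, most of which lose a small molecule, and does not hold for every class: many steps that split a molecule take off about 18 kcal/mol. Among 137 counted steps of this class the median correction is -18.0 kcal/mol; -18.7 kcal/mol to -17.6 kcal/mol holds four in five; the step told here stands inside that range. On a further step of the class the estimate of the reaction energy in free energy is its electronic reaction energy less 18.0 kcal/mol, give or take 0.7 kcal/mol, that range's farthest reach from its median; it is the correction's spread that the margin measures: how accurate the reaction energy is at this level is another matter. The coarser rule, worked on this step, gives -3.1 kcal/mol where the calculation has -5.9 kcal/mol: 2.8 kcal/mol apart, outside the coarser rule's margin of 2.0 kcal/mol. With the class's median instead, 12.0 kcal/mol less 18.0 kcal/mol makes -6.0 kcal/mol, 0.1 kcal/mol away from the computed -5.9 kcal/mol, inside the class's margin of 0.7 kcal/mol; on this step the class's rule is the closer of the two. On the same geometries the more reliable ωB97M-V/def2-TZVP gives this step an electronic reaction energy of +21.0 kcal/mol. In free energy that makes +3.1 kcal/mol, which is uphill, not downhill.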